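We start on the left of the board with the diazo ester `COC(=O)[CH:7]=[N+:2]=[N-:6]`. C7 carries one hydrogen and the methyl ester group, and it is bonded to N2, which carries the formal positive charge. N6 sits at the far end of the chain with the formal negative charge. Beside it we draw the alkyne `COC(=O)CC[C:5]#[CH:9]`. C9 is the terminal carbon and keeps its hydrogen, while C5 carries a two-carbon chain that ends in a second methyl ester group.

Each end of the diazo chain can reach each alkyne carbon, so two rings can be drawn from the same pair of molecules. The names of the two paths tell us where C5 goes: to the carbon end or to the nitrogen end. One path, substituted carbon at carbon, is drawn as `COC(=O)[CH:7]=[N+:2]=[N-:6].COC(=O)CC[C:5]#[CH:9]>>COC(=O)CC[C:5]1=[CH:9][N:6]=[N:2][C@H:7]1C(=O)OC`. Here C7-C5 forms and N6-C9 forms, and the product is a five-membered ring with C7 and C5 as neighbours. The rival path, substituted carbon at nitrogen, is drawn as `COC(=O)[CH:7]=[N+:2]=[N-:6].COC(=O)CC[C:5]#[CH:9]>>COC(=O)CC[C:5]1=[CH:9][C@H:7](C(=O)OC)[N:2]=[N:6]1`. Here C7-C9 forms and N6-C5 forms, and C9 stands between C7 and C5 in the five-membered ring. In both products C7-N2 drops to a single bond and C5-C9 drops to a double bond.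

What might we say from these drawings alone? The forecaster reasoned that the filled orbital of the diazo ester would meet the empty orbital of the alkyne. It thought that the filled orbital would sit mainly on C7, and that the empty orbital would have its larger coefficient on C9. The forecaster argued that joining C7 to C9 and N6 to C5 would be the electronically matched union. It reasoned that the rival union would put the two substituents on adjacent ring atoms, and that this would add a penalty. The forecaster expected that the substituted carbon at nitrogen path would have the lower barrier.

The level is ωB97M-V/def2-TZVP//B3LYP-D3(BJ)/def2-SVP in the gas phase, the energies are given in electronic energy and a barrier is counted from the separated molecules, unless something else is named. The blind forecast that the substituted carbon at nitrogen path would have the lower barrier does not hold: the barrier in electronic energy above the separated molecules at ωB97M-V/def2-TZVP//B3LYP-D3(BJ)/def2-SVP in the gas phase on the substituted carbon at carbon path, 19.3 kcal/mol, and that on the substituted carbon at nitrogen path, 18.6 kcal/mol, are about the same.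

Now we go to the two transition states and ask how far the forming bonds have come. Bond orders are Wiberg bond orders in the IAO basis, at B3LYP-D3(BJ)/def2-SVP. In each of them the reacting atoms form a ring of five atoms, and the carbonyl group on C7 stands s-trans.

We begin with the substituted carbon at carbon path, where C7-C5 has made 30% of its change in bond order at the transition state of the substituted carbon at carbon path, and N6-C9 has made 28% of its change in bond order. At the transition state of the substituted carbon at carbon path, C7-C5 and N6-C9 are about equally far along. Turning to the other path, C7-C9 has made 32% of its change in bond order at the transition state of the substituted carbon at nitrogen path, and N6-C5 has made 26% of its change in bond order.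

With both saddle points on the board, we set the two barriers beside each other: the barrier in electronic energy above the separated molecules at ωB97M-V/def2-TZVP//B3LYP-D3(BJ)/def2-SVP in the gas phase of the substituted carbon at nitrogen path and that of the substituted carbon at carbon path lie 0.7 kcal/mol apart, which counts as about the same. The substituted carbon at nitrogen path and the substituted carbon at carbon path lie too close to name a winner.

What can we say about the two transition states as wholes? The mean share of their change in bond order that the two forming bonds have made at the transition state of the substituted carbon at carbon path, 29%, and that at the transition state of the substituted carbon at nitrogen path, 29%, are about the same. The transition state is early in both paths. How evenly do the two forming bonds move at each saddle point? For that question we look at the synchronicity, and here the synchronicity at the transition state of the substituted carbon at nitrogen path, 0.90, is smaller than that at the transition state of the substituted carbon at carbon path, 0.96.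

Next on the board comes a second pair of barriers: the barrier in electronic energy above the separated molecules at B3LYP-D3(BJ)/def2-SVP in the gas phase on the substituted carbon at carbon path, 12.8 kcal/mol, and that on the substituted carbon at nitrogen path, 12.6 kcal/mol, are about the same. Finally we come to the two rings on the right of the board, where the reaction energy in electronic energy between the separate, relaxed molecules of the two sides at ωB97M-V/def2-TZVP//B3LYP-D3(BJ)/def2-SVP in the gas phase on the substituted carbon at carbon path, -50.3 kcal/mol, and that on the substituted carbon at nitrogen path, -50.2 kcal/mol, are about the same.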